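Let us begin with the anion on the board, `COc1cccc([C:9]2([C:2](=[O:4])[N-:8][Br:5])CC2)c1`. C9 is a carbon of a three-membered ring, and it bears two further groups: a benzene ring with a methoxy group in the meta position, and the carbonyl carbon C2. Bonded to C2 is N8, which has the formal negative charge and also holds the bromine Br5.

The whole change as drawn is `COc1cccc([C:9]2([C:2](=[O:4])[N-:8][Br:5])CC2)c1>>COc1cccc([C:9]2([N:8]=[C:2]=[O:4])CC2)c1.[Br-:5]`. As drawn, from left to right, this step is a Hofmann rearrangement of an N-haloamide anion to an isocyanate and a halide ion.

Reading the two sides against each other, we see that C9-C2 breaks, N8-Br5 breaks and C9-N8 forms. C9 takes its ring and its benzene ring with it as it moves from carbon to nitrogen. C2-N8 rises to a double bond, and the bromine leaves as `[Br-:5]`. So we have some questions to put on the board. Does N8-Br5 go before C9 reaches N8, or does C9 move while the bromine is still attached? Is there an intermediate on the way? And how much negative charge has reached Br5 at the saddle point?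

Let us take the path itself. The path runs in one stage, and this is a central transition state. The saddle point shows lengths of 2.04 Å for C9-N8 and 1.69 Å for C9-C2 and 2.56 Å for N8-Br5 at the transition state. At the other end of the comparison, the reactant has a C9-C2 distance of 1.54 Å at the reactant end of the path and an N8-Br5 distance of 1.96 Å, and the new bond settles at a C9-N8 distance of 1.43 Å at the product end of the path.

Now, how far has each bond come? Bond orders are Wiberg bond orders in the IAO basis and charges are IAO charges, at B3LYP-D3(BJ)/ma-def2-SVP (with p functions on hydrogen). N8-Br5 has covered 65% of the way to its product bond order at the transition state, while C9-N8 has covered 27% of the way to its product bond order. C9-C2 has covered 34% of the way to its product bond order. As for the sequence, along the path N8-Br5 changes before C9-N8. The calculation assigns this saddle point a synchronicity of 0.73 at the transition state.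

Then the charge on the bromine. Br5 holds a charge of -0.11 e on Br5 at the reactant end of the path and a charge of -0.71 e on Br5 at the transition state. N8, its partner in the breaking bond, holds a charge of -0.57 e on N8 at the reactant end of the path and a charge of -0.35 e on N8 at the transition state.

How high is the climb to this structure? The setting, unless another is named: electronic energy with zero-point energy, B3LYP-D3(BJ)/def2-TZVP//B3LYP-D3(BJ)/ma-def2-SVP (with p functions on hydrogen), a conductor-like polarizable continuum model of water, with a barrier measured from the reactant at its lowest located minimum; the geometries were optimised in that medium too. The calculation gives a barrier that comes to 11.3 kcal/mol in electronic energy with zero-point energy above the reactant at its lowest located minimum at B3LYP-D3(BJ)/def2-TZVP//B3LYP-D3(BJ)/ma-def2-SVP (with p functions on hydrogen) in a conductor-like polarizable continuum model of water.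

And where does the step end? Its end point is a reaction energy that comes to -39.7 kcal/mol in electronic energy with zero-point energy between the separate, relaxed molecules of the two sides at B3LYP-D3(BJ)/def2-TZVP//B3LYP-D3(BJ)/ma-def2-SVP (with p functions on hydrogen) in a conductor-like polarizable continuum model of water.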